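Start at the methyl on the pyrazoline nitrogen of `CN1N=C2/C(=C/c3ccccc3)[CH2:3][N:2]([C:4](=[O:5])[CH2:6]C)[CH2:1][C@@H]2[C@H]1c1ccccc1`, molecule A. That ring also carries a phenyl group and shares a carbon-carbon edge with a neighbouring ring. Going round the neighbouring ring from the imine carbon, you pass the carbon bearing the benzylidene group, then C3, then the amide nitrogen N2, then C1. Off N2 hangs the propanoyl group: carbonyl carbon C4, oxygen O5, then C6 and its methyl.

Now `COc1cc2nc(N3C[CH2:12][N:10]([C:8]([c:9]4ccccc4)=[O:11])[C@H:7]4CCCC[C@@H]34)nc(N)c2cc1OC`, molecule B, from its far end: methoxy groups on the benzo ring of a quinazoline, an amino group on the pyrimidine ring, and a piperazine nitrogen on the carbon between the ring nitrogens. From there the piperazine ring runs through a methylene and C12 to the amide nitrogen N10, then on to C7, which it shares with a fused cyclohexane ring. N10 carries the benzoyl group: carbonyl carbon C8, oxygen O11, and a phenyl ring entered at C9.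

At the moving part the drawings share a plan: an amide nitrogen sitting in a ring, with its carbonyl outside that ring. The neural network potential OrbMol v2 yielded both geometries and energies. The surroundings differ, though: in molecule A, C1 and C3 are both methylene carbons and C4 holds an ethyl chain through C6, while in molecule B, C12 is a methylene, C7 is a ring-fusion methine, and C8 holds a phenyl ring through C9. The step, each time, is a rotation about the carbon-nitrogen bond in a tertiary amide.

Molecule A first, watching the axis bond, the ring neighbours of the nitrogen and the group on the carbonyl carbon. Gas-phase electronic energy is meant, measured from the starting minimum. The computation returns a 16.5 kcal/mol barrier for molecule A. One starting conformer of each molecule was followed. C1 and C3 of molecule A trade places: C1 is on the side of O5 in the form it leaves, C3 in the form it reaches. The torsion angle O5-C4-N2-C3 of molecule A goes from about 165° in the form it leaves to 65° at the transition state and to about -10° in the form it reaches, and the dihedral angle O5-C4-N2-C1 of molecule A moves from about 15° through -64° at the transition state to about -170°. At the saddle point C1 and C3 of molecule A straddle the carbonyl plane and lean toward O5. C4-N2 of molecule A reads 1.44 Å at the saddle point, against 1.38 Å in the form it leaves and 1.37 Å in the form it reaches, and the angle sum at N2 of molecule A is 353° in the form it leaves, about 340° at the transition state and 357° in the form it reaches. C4-O5 of molecule A moves from 1.22 Å through 1.20 Å in the transition structure to 1.22 Å, while C4-C6 of molecule A is 1.52 Å in the form it leaves, 1.50 Å at the saddle and 1.52 Å in the form it reaches. The step of molecule A ends 1.4 kcal/mol above its start, which leaves a return barrier of molecule A of 15.1 kcal/mol. OrbMol v2 was fitted to ωB97M-V/def2-TZVPD.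

Now the benzoyl amide, where C8 takes the role of C4 and N10 that of N2. In the form it leaves C7 of molecule B stands on the side of O11, and in the form it reaches C12 does. The group joined through C8-C9 of molecule B turns as well. C8-N10 of molecule B is 1.37 Å in the form it leaves, 1.43 Å at the saddle and 1.38 Å in the form it reaches. The search lands on a saddle point 10.9 kcal/mol above the start for molecule B, and counted from the start, the final form of molecule B is 1.9 kcal/mol higher. Each molecule has one computed transition state here, and more may exist. Now set the barriers side by side. From molecule B to molecule A the barrier goes up by 5.6 kcal/mol. Keep both drawings in view when reading that gap. The molecules differ in more than the groups beside the axis.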